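`C[C:6]([CH:4]=[CH2:9])=[CH2:1].CO/[CH:7]=[CH:5]/[N+](=O)[O-]`

One swap between the two structures: the group on C6 of the diene, methyl in `C=CC(=C)C` and fluoro in `C=CC(=C)F`. Everything else stays put, and the partner in both members is `CO/C=C/[N+](=O)[O-]`. Labelled step for the methyl member: `C[C:6]([CH:4]=[CH2:9])=[CH2:1].CO/[CH:7]=[CH:5]/[N+](=O)[O-]>>CO[C@@H:7]1[CH2:9][CH:4]=[C:6](C)[CH2:1][C@H:5]1[N+](=O)[O-]`. Reading it off the drawing, C9-C7 forms and C1-C5 forms, and a ring of six atoms closes. C4-C6 rises to a double bond, while C9-C4, C6-C1 and C7-C5 each drop to a single bond.

Note where the group sits. C6 takes on no new partner atom of its own. It is bonded directly to C1, one end of the diene, and C1 is where a new bond arrives. C9, the other end, sits two bonds from C6.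

Open questions for later me: what does the swap do to the barrier? Does the bond beside the group, C1-C5, look different between the members at the transition state? And the one at the other end, C9-C7? Does anything change on C1 itself?

What follows is electronic energy at ωB97M-V/def2-TZVP on geometries from B3LYP-D3(BJ)/def2-SVP in the gas phase wherever nothing else is named, with each barrier counted from the separated molecules. In the calculation, going from the methyl member to the fluoro member raises the barrier in electronic energy above the separated molecules at ωB97M-V/def2-TZVP//B3LYP-D3(BJ)/def2-SVP in the gas phase by 2.8 kcal/mol, from 22.9 kcal/mol to 25.7 kcal/mol.

Now the two transition states. By bond order is meant the Wiberg bond order in the IAO basis, by charge the IAO charge, at B3LYP-D3(BJ)/def2-SVP. In the methyl member the reacting atoms form a ring of six atoms, endo, and in the fluoro member a ring of six atoms, endo. Along the path, the transition state is early in both members.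

Take C1-C5, the new bond beside the group, then C9-C7, the new bond at the other end, and with them the charges on the atoms involved. The two members are about the same in the share of its change in bond order that C9-C7 has made, the share of its change in bond order that C1-C5 has made, the charge on C9, the charge on C7 and the charge on C5, all at the transition state.

Next, where the step ends. On the product side, the reaction energy in electronic energy between the separate, relaxed molecules of the two sides at ωB97M-V/def2-TZVP//B3LYP-D3(BJ)/def2-SVP in the gas phase for the fluoro member, -44.6 kcal/mol, is higher than that for the methyl member, -46.1 kcal/mol. The calculation also has a second pair of barrier values: the barrier in electronic energy above the separated molecules at B3LYP-D3(BJ)/def2-SVP in the gas phase for the fluoro member, 18.7 kcal/mol, is higher than that for the methyl member, 15.4 kcal/mol.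

That leaves C1, the atom beside the group, and its own charge. The charge on C1 at the transition state of the methyl member, -0.24 e, is more positive than that at the transition state of the fluoro member, -0.29 e.

Does the charge on C1 at the transition state go along with the barrier in this pair?

In this pair the lower barrier in electronic energy above the separated molecules at ωB97M-V/def2-TZVP//B3LYP-D3(BJ)/def2-SVP in the gas phase goes with the less negative charge on C1 at the transition state.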